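What happens in `O=C1CC[N+:5](=[CH2:7])[N-:6]1.CCCC[C:9]#[CH:4]>>CCCC[C:9]1=[CH:4][N:6]2C(=O)CC[N:5]2[CH2:7]1`, and how high is the barrier of that step?

The forecaster thought that an alkyne should be a poorer dipolarophile than an alkene. It reasoned that the alkyl group on this one would give no strong activation, and it concluded that both points should push the barrier up.

Before we follow that thought any further, let us read what is drawn, the way you can with a pencil and nothing else. As drawn, from left to right, this step is a 1,3-dipolar cycloaddition of an azomethine imine to an alkyne. Partner A is `[CH2:7]=[N+:5]1CCC(=O)[N-:6]1`, which bears N5, N6 and C7, and partner B is `[CH:4]#[C:9]CCCC`, which bears C4 and C9.

Partner A carries a five-membered ring that holds a carbonyl group and two nitrogens side by side. N5 bears the positive formal charge and a double bond to the methylene carbon C7. N6 bears the negative formal charge and is joined to the carbonyl carbon. In partner B, C4 is the terminal alkyne carbon with its hydrogen, and C9 bears the butyl chain.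

Now compare the two sides of the arrow. The pairing is fixed by the drawing: C7-C9 forms, and N6-C4 forms. C7-N5 drops to a single bond, and C9-C4 drops to a double bond. The product therefore holds two five-membered rings that share a nitrogen-nitrogen bond. Keep those two new bonds in mind, for the questions that come next are mostly about them.

Back to the forecaster, who turned from the barrier to the geometry. The forecaster reasoned that the carbonyl group next to N6 would draw on its lone pair and leave it a less forceful nucleophile. It concluded that C7-C9 should be the shorter of the two forming bonds at the transition state, and it expected N6-C4 to form from a longer distance.

There remained the question of where the transition state should sit on the path. The forecaster reasoned that the step should release a great deal of energy, since two pi bonds would give way to two new single bonds and a ring would close. It inferred that the transition state should be early, with both forming bonds still long beside their final lengths.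

Keep those expectations in view while we go through the calculation one item at a time. The search for the saddle point ends in a structure with a single imaginary frequency of 392i cm-1, and the path has a single stage.

How long are the forming bonds at that point? Take the carbon-carbon contact. In the calculation it runs to a C7-C9 distance of 1.52 Å at the product end of the path and goes through a C7-C9 distance of 2.20 Å at the transition state. The forecast of 2.25 Å for C7-C9 came out 0.05 Å too long, which counts as a hit.

Now take the nitrogen-carbon contact. It runs to an N6-C4 distance of 1.39 Å at the product end of the path and goes through an N6-C4 distance of 2.25 Å at the transition state. The forecast of 2.45 Å for N6-C4 came out 0.20 Å too long.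

Lengths are one measure, and bond orders are another. How far have the bonds come? The bond orders are of Wiberg's kind, in the IAO basis and the charges are IAO charges, at B3LYP-D3(BJ)/def2-SVP. The two new bonds carry a C7-C9 bond order of 0.33 at the transition state and an N6-C4 bond order of 0.27. On the side of the old bonds, the same structure holds a C7-N5 bond order of 1.40 and a C9-C4 bond order of 2.50. C7-C9 stands at 33% of its change in bond order, and N6-C4 stands at 25% of its change in bond order. On average the two forming bonds stand at 29% of their change in bond order. Concerning the position on the path, the blind forecast that the transition state would be early holds: this is an early transition state.

As for the frontier orbitals of the two molecules, the gap from the HOMO of partner A to the LUMO of partner B at B3LYP-D3(BJ)/def2-SVP, 7.3 eV, is larger than the gap from the HOMO of partner B to the LUMO of partner A at B3LYP-D3(BJ)/def2-SVP, 5.6 eV.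

That leaves your question about the cost of the step. Energies are given in electronic energy at ωB97M-V/def2-TZVP//B3LYP-D3(BJ)/def2-SVP in the gas phase and a barrier is counted from the separated molecules, unless something else is named. Over the whole step, the calculation arrives at a -57.9 kcal/mol reaction energy in electronic energy between the separate, relaxed molecules of the two sides at ωB97M-V/def2-TZVP//B3LYP-D3(BJ)/def2-SVP in the gas phase.

What does it take to reach the saddle point? Each molecule pays to take on its shape there, and the contact between them pays some of that back. The 12.2 kcal/mol of electronic energy to distort partner A, the 9.8 kcal/mol of electronic energy to distort partner B and the electronic interaction energy of -14.4 kcal/mol between them add up to the barrier of 7.6 kcal/mol in electronic energy above the separated molecules at B3LYP-D3(BJ)/def2-SVP in the gas phase.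

The barrier you asked about comes to a barrier of 11.5 kcal/mol in electronic energy above the separated molecules at ωB97M-V/def2-TZVP//B3LYP-D3(BJ)/def2-SVP in the gas phase. The blind forecast of 17.0 kcal/mol for the barrier in electronic energy above the separated molecules at ωB97M-V/def2-TZVP//B3LYP-D3(BJ)/def2-SVP in the gas phase came out 5.5 kcal/mol too high.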